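The question is how high the barrier stands on each of the two paths by which a cyclic sulfone loses sulfur dioxide, and what differs between their transition states.

The starting sulfone, `CC1=C[C@H](c2ccccc2)S(=O)(=O)C1`, is a ring of five atoms. With labels it is `C[C:7]1=[CH:8][C@H:3](c2ccccc2)[S:4](=O)(=O)[CH2:1]1`. S4 carries two oxygens and is bonded to C1 and C3. C1 is a methylene group that sits next to C7. C3 bears the phenyl group and one hydrogen. C7 bears a methyl group and is doubly bonded to C8, and C8 is joined to C3.

Both paths change the same bonds: C3-S4 breaks and C1-S4 breaks, C3-C8 rises to a double bond, C7-C1 rises to a double bond, and C8-C7 drops to a single bond. Sulfur dioxide, `O=S=O`, leaves on both. The paths differ by name in the geometry of the new C3-C8 double bond: the E-alkene path ends in `C=C(C)/C=C/c1ccccc1` and the Z-alkene path in `C=C(C)/C=C\c1ccccc1`. Written out, the two reactions are `C[C:7]1=[CH:8][C@H:3](c2ccccc2)[S:4](=O)(=O)[CH2:1]1>>C[C:7](/[CH:8]=[CH:3]/c1ccccc1)=[CH2:1].O=[S:4]=O` and `C[C:7]1=[CH:8][C@H:3](c2ccccc2)[S:4](=O)(=O)[CH2:1]1>>C[C:7](/[CH:8]=[CH:3]\c1ccccc1)=[CH2:1].O=[S:4]=O`.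

The forecaster reasoned that the phenyl group on C3 would decide between the paths. The forecaster judged that the methyl group on C7 would be the same in both paths and would not discriminate. On the E-alkene path the phenyl group would turn outward into open space and would begin to conjugate with the new double bond. On the Z-alkene path it would turn inward, and the forecaster argued that its ortho hydrogens would be driven toward the hydrogens on C1. The phenyl ring would then have to twist out of conjugation. The forecaster expected that the E-alkene path would have the lower barrier, and it guessed a size for the gap.

The level is ωB97M-V/def2-TZVP//B3LYP-D3(BJ)/def2-SVP in the gas phase and the energies are given in electronic energy, unless something else is named; a barrier is counted from the reactant at its lowest located minimum. The blind forecast that the E-alkene path would have the lower barrier holds: the barrier in electronic energy above the reactant at its lowest located minimum at ωB97M-V/def2-TZVP//B3LYP-D3(BJ)/def2-SVP in the gas phase on the E-alkene path, 29.9 kcal/mol, is lower than that on the Z-alkene path, 35.5 kcal/mol. As for the size of the gap, the blind forecast of 4.0 kcal/mol for the gap by which the E-alkene path would lie below the other, both barriers taken in electronic energy above the reactant at its lowest located minimum at ωB97M-V/def2-TZVP//B3LYP-D3(BJ)/def2-SVP in the gas phase, came out 1.6 kcal/mol too small, which counts as a hit.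

Next come the transition states. The charges are IAO charges and the bond orders are of Wiberg's kind, in the IAO basis, at B3LYP-D3(BJ)/def2-SVP. The transition state is central in both paths. Each saddle point is described here by two lengths, those of the bonds to sulfur. On the E-alkene path the saddle point shows C3-S4 at 2.49 Å and C1-S4 at 2.09 Å at the E-alkene transition state. At the E-alkene transition state, C3-S4 is further along than C1-S4. The Z-alkene saddle point shows C3-S4 at 2.56 Å and C1-S4 at 2.16 Å at the Z-alkene transition state. At the Z-alkene transition state, C3-S4 is further along than C1-S4.

With both saddle points described, the two barriers can be set side by side. The barrier in electronic energy above the reactant at its lowest located minimum at ωB97M-V/def2-TZVP//B3LYP-D3(BJ)/def2-SVP in the gas phase of the Z-alkene path lies 5.6 kcal/mol above that of the E-alkene path. The E-alkene path is favoured over the Z-alkene path, of the paths computed.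

What differs between the saddle points? Take the bonds to sulfur one at a time. For the bond at the carbon that bears the phenyl group, C3-S4 at the E-alkene transition state, 2.49 Å, is shorter than that bond at the Z-alkene transition state, 2.56 Å. At the methylene end, C1-S4 at the Z-alkene transition state, 2.16 Å, is longer than that bond at the E-alkene transition state, 2.09 Å.

The charges are the next question. On the two carbon ends, the two paths are about the same in the charge on C3 and the charge on C1, all at the transition state. At the sulfur atom, the charge on S4 at the Z-alkene transition state, 1.48 e, is more negative than that at the E-alkene transition state, 1.52 e.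

Now the product sides. The reaction energy in electronic energy between the separate, relaxed molecules of the two sides at ωB97M-V/def2-TZVP//B3LYP-D3(BJ)/def2-SVP in the gas phase on the Z-alkene path, 20.7 kcal/mol, is higher than that on the E-alkene path, 15.5 kcal/mol.

One more pair of barriers remains, from the method that supplied the geometries. The barrier in electronic energy above the reactant at its lowest located minimum at B3LYP-D3(BJ)/def2-SVP in the gas phase on the E-alkene path, 16.1 kcal/mol, is lower than that on the Z-alkene path, 20.0 kcal/mol.

Does the C1-S4 distance at the transition state go along with the barrier here?

In this pair the lower barrier in electronic energy above the reactant at its lowest located minimum at ωB97M-V/def2-TZVP//B3LYP-D3(BJ)/def2-SVP in the gas phase goes with the shorter C1-S4 distance at the transition state.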